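I start with what is drawn. In `[CH2:9]=[N+:6](C)[N-:4]C(C)=O`, N6 carries a positive charge, a methyl group and a double bond to the methylene carbon C9. Its neighbour N4 carries a negative charge and an acetyl group. In `[CH2:2]=[CH:3]NC(C)=O`, C3 carries the acetamido nitrogen and a double bond to the methylene end C2. Two bonds form: C9-C2 and N4-C3. C9-N6 drops to a single bond, and so does C2-C3. The product `CC(=O)N[C@@H]1CCN(C)N1C(C)=O` holds a five-membered ring.

What should that cost? The forecaster reasoned that C9 was electron-poor and C2 electron-rich, and that this match should lower the barrier. It expected the acetyl conjugation at N4 and the amide conjugation at the alkene to be partly lost, and that loss would raise the barrier. The forecaster judged that turning two pi bonds into two sigma bonds should run downhill, tempered by the same lost conjugation.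

Now I need numbers. The transition state here is exo. Unless something else is named, an energy here is an electronic energy at ωB97M-V/def2-TZVP on geometries from B3LYP-D3(BJ)/def2-SVP in the gas phase, and a barrier is counted from the separated molecules. The climb comes to a barrier of 7.3 kcal/mol in electronic energy above the separated molecules at ωB97M-V/def2-TZVP//B3LYP-D3(BJ)/def2-SVP in the gas phase. The blind forecast of 13.0 kcal/mol for the barrier in electronic energy above the separated molecules at ωB97M-V/def2-TZVP//B3LYP-D3(BJ)/def2-SVP in the gas phase was 5.7 kcal/mol too high.

I take one correction at a time. First comes a barrier of 9.3 kcal/mol in electronic energy with zero-point energy above the separated molecules at ωB97M-V/def2-TZVP//B3LYP-D3(BJ)/def2-SVP in the gas phase. Then comes a barrier of 8.4 kcal/mol in enthalpy above the separated molecules at ωB97M-V/def2-TZVP//B3LYP-D3(BJ)/def2-SVP in the gas phase. I move on to a barrier of 23.8 kcal/mol in free energy (harmonic, 1 atm) above the separated molecules at ωB97M-V/def2-TZVP//B3LYP-D3(BJ)/def2-SVP in the gas phase. Swapping the treatment of the low modes gives a barrier of 23.7 kcal/mol in free energy (low modes after Grimme, 1 atm) above the separated molecules at ωB97M-V/def2-TZVP//B3LYP-D3(BJ)/def2-SVP in the gas phase.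

The standard state of a dissolved species fixes the reference concentration at which its free energy is counted, and the molar state counts every species at unit molarity. On that footing I have a barrier of 21.9 kcal/mol in free energy (harmonic, 1 M) above the separated molecules at ωB97M-V/def2-TZVP//B3LYP-D3(BJ)/def2-SVP in the gas phase. With the low modes handled the other way, I have a barrier of 21.8 kcal/mol in free energy (low modes after Grimme, 1 M) above the separated molecules at ωB97M-V/def2-TZVP//B3LYP-D3(BJ)/def2-SVP in the gas phase.

Now the zero. I shift the starting point of the count. That count gives a barrier of 8.1 kcal/mol in electronic energy above the complex of the two partners at ωB97M-V/def2-TZVP//B3LYP-D3(BJ)/def2-SVP in the gas phase. With the low-mode free energy it gives a barrier of 9.4 kcal/mol in free energy (low modes after Grimme, 1 atm) above the complex of the two partners at ωB97M-V/def2-TZVP//B3LYP-D3(BJ)/def2-SVP in the gas phase. I check the gap between the two zeros next. Counted from the complex of the two partners the barrier in electronic energy at B3LYP-D3(BJ)/def2-SVP in the gas phase is 3.6 kcal/mol higher than counted from the separated molecules. One caution: in a basis of this size each partner borrows the other's basis functions once the two are close, which lowers the complex and the transition state by a few kcal/mol against the separated molecules (basis-set superposition).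

That leaves the whole step, from reactants to product. The calculation arrives at a -49.2 kcal/mol reaction energy in electronic energy between the separate, relaxed molecules of the two sides at ωB97M-V/def2-TZVP//B3LYP-D3(BJ)/def2-SVP in the gas phase. The blind forecast of -33.0 kcal/mol for the reaction energy in electronic energy between the separate, relaxed molecules of the two sides at ωB97M-V/def2-TZVP//B3LYP-D3(BJ)/def2-SVP in the gas phase was 16.2 kcal/mol too high.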